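`[CH3:6][CH3:1].[H]/[N:8]=[CH:7]/N(N)N`

Ethane carries only hydrogen on its two carbons, C1 and C6, while its partner is an imine whose carbon C7 bears one hydrogen and a nitrogen substituted by two amino groups, and whose nitrogen N8 bears one hydrogen: `[CH3:6][CH3:1].[H]/[N:8]=[CH:7]/N(N)N>>[CH2:6]=[CH2:1].NN(N)[CH2:7][NH2:8]`. The steps classed with this one are steps that start from two molecules, taken from a public data set and computed anew; they share one pattern of bonds with it: a carbon-hydrogen bond forms, a hydrogen-nitrogen bond forms, two carbon-hydrogen bonds break, a carbon-carbon single bond becomes a double bond and a carbon-nitrogen double bond becomes a single bond. In the steps of one class the same bonds change and the same ones share an atom; the members have at most 9 non-hydrogen atoms. The two hydrogens that travel are H1 on C1 and H6 on C6, one from each end of the C1-C6 single bond of ethane. Their destinations are the two ends of the C7-N8 double bond of the imine. H1 goes to C7 and H6 goes to N8, both in the same step. Two bonds break, C1-H1 and C6-H6, and two bonds form, H1-C7 and H6-N8. C1-C6 rises to a double bond, and C7-N8 drops to a single bond. At the saddle point the reacting atoms C1, C6, H6, N8, C7 and H1 form a ring of six atoms. The products are ethene, with two hydrogens now on each of C1 and C6, and an amine in which C7 is a methylene carbon and N8 an amino nitrogen. Electronic energies in the gas phase, barriers from the separated molecules; both levels on geometries from B3LYP-D3(BJ)/def2-SVP. From B3LYP/def2-SVP to B3LYP-D3(BJ)/def2-SVP this step's barrier goes from 60.0 kcal/mol to 54.9 kcal/mol: by -5.1 kcal/mol. Its class, 54 steps computed alike, has a median of -5.8 kcal/mol for that change, with eight of ten from -6.6 kcal/mol to -4.8 kcal/mol: this step lies inside that span. For a next step of this class computed alike, add the class's median to its barrier at B3LYP/def2-SVP and allow 1.0 kcal/mol either way for the barrier at B3LYP-D3(BJ)/def2-SVP: of the steps counted, eight of ten or more bear that out. This step's own barriers, 60.0 kcal/mol at B3LYP/def2-SVP and 54.9 kcal/mol at B3LYP-D3(BJ)/def2-SVP, differ by 5.1 kcal/mol; adding the median gives 54.2 kcal/mol and leaves 0.7 kcal/mol: within the allowance. This step is one of the 54 steps counted.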